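Question: for the step `C1(/[CH:8]=[CH:3]/C(=O)NCC(=O)OC)=C(c2c(cccc2)CC1)Cl.[cH:6]1[cH:9][cH:4]o[cH:1]1>>[CH:6]1=[CH:9][C@@H:4]2O[C@H:1]1[C@@H:8]([C@H:3]2C(=O)NCC(=O)OC)C1CCc2ccccc2C=1Cl`, which bonds change, what does the transition state look like, and how high does the barrier lie?

On the substrate, C3 carries the amide carbonyl group, whose nitrogen bears a methylene group joined to a methyl ester. C8, the other carbon of the C3-C8 double bond, carries a carbon of a ring double bond. The neighbouring carbon of that double bond bears chlorine, and this ring is fused to a benzene ring. C3 and C8 each bear one hydrogen. In the furan, C1 and C4 are the carbons bonded to the ring oxygen, each with one hydrogen, and C6 and C9 stand between them.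

The reaction is a Diels-Alder reaction.

Comparing the drawn sides, C8-C1 forms and C3-C4 forms, and the furan oxygen becomes a bridge between C1 and C4 in the product. C3-C8 becomes a single bond. In the furan part, C1-C6 drops to a single bond, C9-C4 becomes single, and C6-C9 rises to a double bond. The amide side chain and the chlorine-bearing ring are drawn unchanged on both sides. The origin of coordinates and energies is a neural network potential named OrbMol v2. The potential approximates ωB97M-V/def2-TZVPD. Energies and geometries both include a correction from a small network taught on similar steps at the potential's target DFT level.

Which of the new bonds is the shorter at the saddle point? C8-C1 in the transition state, 2.05 Å, is shorter than C3-C4, 2.12 Å. For comparison, the same bonds show C8-C1 measuring 1.57 Å at the product end and a C3-C4 distance of 1.58 Å at the path's end.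

How far has each bond changed at the transition state? GFN2-xTB provided both the charges and the Wiberg bond orders. The new bonds carry a C8-C1 bond order of 0.40 at the transition state and a C3-C4 bond order of 0.37. The alkene bond of the substrate carries a C3-C8 bond order of 1.36. The carbon framework of the furan shows a C1-C6 bond order of 1.27, a C6-C9 bond order of 1.58 and a C9-C4 bond order of 1.28.

Which partner gives electrons? The furan has given up electron density at the transition state, and the substrate has taken up electron density at the saddle point.

How high does the barrier lie, and where does the step stand in energy once the product has formed? The zero is the separated molecules, in gas-phase electronic energy. This step has a 20.3 kcal/mol barrier. The energy balance of the step is a reaction energy that comes to -6.9 kcal/mol between the separate, relaxed molecules of the two sides. The barrier is that of a single initial conformer. The carbonyl group on the alkene lies away from the diene (exo), and the other approach is not told here.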